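The bonds to be made and broken carry their atom labels in `C[C:2]#[CH:1].C1CC([S:6][OH:4])C1>>C[C:2](=[CH2:1])[S@:6](C1CCC1)=[O:4]`. The step drawn here, read from left to right, is a syn addition of a sulfenic acid to an alkyne over five centres, giving the vinyl sulfoxide. C1-H4 and C2-S6 are new on the product side, and O4-H4 is gone, with H4 passing from O4 to C1. On the left stand two molecules. One is propyne, with a triple bond C1-C2, one hydrogen on C1 and a methyl group on C2. The other is a sulfenic acid, in which S6 is bonded to a carbon of a cyclobutane ring and to O4, and O4 carries H4. On the right stands one molecule. Its C1 is a methylene end, double-bonded to C2, and C2 carries the methyl group and S6. The sulfur-oxygen bond is drawn single on the left and double on the right, and S6 is drawn with a defined configuration. Both levels are run on one set of geometries, from B3LYP-D3(BJ)/def2-SVP; the comparison is of electronic energies in the gas phase; reaction energies are differences between the separate, relaxed molecules of the two sides. From B3LYP-D3(BJ)/def2-SVP to ωB97M-V/def2-TZVP this step's reaction energy goes from -27.0 kcal/mol to -30.9 kcal/mol, a shift of -3.9 kcal/mol. Within the class, over 339 counted steps, the shift has its median at -4.4 kcal/mol; -5.1 kcal/mol to -2.8 kcal/mol holds eight of ten; this step, one of those counted, lies inside that span. For a further step of this class, the class's rule gives that step's reaction energy at ωB97M-V/def2-TZVP as the one at B3LYP-D3(BJ)/def2-SVP less 4.4 kcal/mol; 1.6 kcal/mol is the margin (how far that span reaches from its median); such a margin covers the move from one level to the other and says nothing of the error left at the second. Applied to this step, the rule turns -27.0 kcal/mol into -31.4 kcal/mol (less 4.4 kcal/mol); the calculation at ωB97M-V/def2-TZVP has -30.9 kcal/mol, 0.5 kcal/mol away, inside the margin; without the median shift the two values lie 3.9 kcal/mol apart.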